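In `CC[C:7](=[O:1])[CH2:2][B:5](C)C>>CC[C:7]([O:1][B:5](C)C)=[CH2:2]`, the bond to be made is B5-O1 and the bond to be broken is B5-C2. The step drawn here, read from left to right, is a 1,3-shift of boron from carbon to oxygen in an alpha-boryl ketone.

What is the reactant? It is an open-chain ketone with six carbons, one oxygen and one boron. The carbonyl carbon C7 is double-bonded to O1, and its two further neighbours are an ethyl group and the methylene carbon C2. C2 bears two hydrogens and links C7 to B5. Besides C2, B5 bears two methyl groups, and it has no bond to oxygen.

Where do the reacting atoms stand? They form an open chain of four: O1, C7, C2, B5. Oxygen and boron occupy its two ends, with C7 and C2 between them. The ethyl group and the two methyl groups lie outside this chain, and none of their bonds changes.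

What becomes of the two bonds inside the chain? C7-O1 drops to a single bond. C2-C7 rises to a double bond. Each of them changes its order, and neither counts among the bonds made or broken.

What is new in the product? It has a carbon-carbon double bond that ends in a methylene group, and O1 now links C7 to B5. C2 bears its two hydrogens on both sides of the arrow, and no hydrogen changes its place. C7 has O1, C2 and the ethyl group as neighbours on both sides. B5 has three neighbours on both sides: its two methyl groups and, in the product, O1.

Does anything enter or leave? One neutral molecule stands on each side, the two are isomers, and no atom carries a formal charge.

Counted from the reactant at its lowest located minimum; in this class one molecule passes through the saddle point; all at B3LYP-D3(BJ)/def2-SVP in the gas phase, the geometries and harmonic frequencies too. Vibrations keep half a quantum each even at absolute zero: the zero-point energy; its change on the way to the saddle point goes into the barrier. In electronic energy 10.8 kcal/mol, with zero-point energy 10.5 kcal/mol: this reaction's correction comes to -0.3 kcal/mol. 59 reactions of the class are counted: their median correction is -0.8 kcal/mol, and four of five run from -2.0 kcal/mol to -0.1 kcal/mol. For a further reaction of the class: its electronic barrier less 0.8 kcal/mol, margin 1.2 kcal/mol: enough in at least four of five counted reactions. Here: 10.8 kcal/mol less 0.8 kcal/mol leaves 10.0 kcal/mol, against 10.5 kcal/mol computed: 0.5 kcal/mol apart, inside the margin.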